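`C[CH:5](C)/[N:7]=[N:8]\[C:9](=O)O`

Take the drawing first. C5 carries two methyl groups and the hydrogen H5, and it is bonded to N7 of an azo unit. The other azo nitrogen, N8, carries C9, and C9 is the carbon of a carboxylic acid group, with a doubly bonded oxygen and a hydroxyl group on it. Here is the reaction: `C[CH:5](C)/[N:7]=[N:8]\[C:9](=O)O>>C[C:5](C)=[N+:7]=[N-:8].O=[CH:9]O`. On the right you find a diazo compound and formic acid.

What must change? Compare the two sides and you can name the bonds yourself. C5-H5 breaks and C9-N8 breaks. The new bond C9-H5 forms, and C5-N7 rises to a double bond.

What would you expect from these structures alone? The forecaster reasoned that a hydrogen moving between two carbons would meet poor overlap. It reasoned that the barrier would have to pay for that and for severing a carbon-nitrogen bond at an attacked carbonyl carbon. The forecaster expected the hydrogen transfer to lead, with C5-H5 changing before C9-N8. That second bond should part only once the hydrogen had largely arrived. The transition state should sit roughly midway with the hydrogen in flight. The forecaster also expected a path in two stages through a single transition state: the hydrogen shift would come first and the carbon-nitrogen cleavage would come second.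

Now to the calculation. Throughout, energies are given in electronic energy at B3LYP-D3(BJ)/def2-SVP in the gas phase, unless something else is named, and a barrier is counted from the minimum at the reactant end of the path. You also need one definition: by bond order is meant the Wiberg bond order in the IAO basis.

Watch C9-H5, C9-N8 and C5-H5 as you move along the path: at 26% of the stretch of the path in which the bonds change the electronic energy at B3LYP-D3(BJ)/def2-SVP in the gas phase is 20.7 kcal/mol above the minimum at the reactant end of the path, with C9-H5 at 1.91 Å (bond order 0.06), C9-N8 at 1.83 Å (0.70), C5-H5 at 1.11 Å (0.87).

Where does the transition state lie? The transition state lies at 61% of the stretch of the path in which the bonds change. The blind forecast that the transition state would be central holds: judged by how far the bond changes have come, the transition state is central.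

How do C9-H5, C9-N8 and C5-H5 stand at that saddle point? At 61% of the stretch of the path in which the bonds change the electronic energy at B3LYP-D3(BJ)/def2-SVP in the gas phase is 40.7 kcal/mol above the minimum at the reactant end of the path, with C9-H5 at 1.36 Å (bond order 0.49), C9-N8 at 2.13 Å (0.33), C5-H5 at 1.41 Å (0.42).

How high is the saddle point? The calculation gives a barrier in electronic energy above the minimum at the reactant end of the path at B3LYP-D3(BJ)/def2-SVP in the gas phase that comes to 40.7 kcal/mol. Beside it stands a barrier in electronic energy above the minimum at the reactant end of the path at ωB97M-V/def2-TZVP//B3LYP-D3(BJ)/def2-SVP in the gas phase that comes to 46.2 kcal/mol. The blind forecast of 40.0 kcal/mol for the barrier in electronic energy above the minimum at the reactant end of the path at B3LYP-D3(BJ)/def2-SVP in the gas phase was 0.7 kcal/mol too low, which counts as a hit.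

Where along the stretch is each bond half changed? C9-N8 is half changed at 49% of the stretch of the path in which the bonds change; C5-H5 is half changed at 59% of that stretch; C9-H5 is half changed at 59% of that stretch.

Do the bonds change in one go or one after the other? The blind forecast that the path would run in two stages does not hold: along the path the bonds change in one stage. On the sequence of the two breaking bonds, the forecast that C5-H5 would change before C9-N8 along the path has the numbers leaning against it: they put C9-N8 ahead, though not by enough on every measure for a firm call.

Now read C9-H5, C9-N8 and C5-H5 once more: at 98% of the stretch of the path in which the bonds change the electronic energy at B3LYP-D3(BJ)/def2-SVP in the gas phase is 22.2 kcal/mol above the minimum at the reactant end of the path, with C9-H5 at 1.11 Å (bond order 0.85), C9-N8 at 2.47 Å (0.06), C5-H5 at 1.91 Å (0.05). At 98% of that stretch the path is not yet at its end: the energy there lies 20.9 kcal/mol above the minimum at the product end of the path. The calculation finds a 1.3 kcal/mol reaction energy in electronic energy between the minima at the two ends of the path at B3LYP-D3(BJ)/def2-SVP in the gas phase. This step's reaction energy is better taken from ωB97M-V/def2-TZVP, which on the same geometries gives +8.3 kcal/mol.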